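A: Here is the step. `[Pd:6]<-1(<-[P:2](C(C)C)(C(C)C)C(C)C)([Br:1])([c:5]2cccc([C@@H]3N(C)N=C(C3)c3ccc(O)cc3O)c2)<-[CH2:3]=[CH:4]1C(=O)OC>>[Pd:6]<-1<-2([C@H:4](C(=O)OC)[CH2:3][c:5]13[cH]2c([C@@H]1N(C)N=C(c2ccc(cc2O)O)C1)ccc3)([Br:1])<-[P:2](C(C)C)(C(C)C)C(C)C`

B: As drawn, C5-C3 forms, Pd6-C3 breaks and Pd6-C5 loosens.

A: The neural network potential OrbMol v2 supplied the geometries and energies.

B: What sits on the metal besides the carbons that react?

A: At the start Pd6 holds triisopropylphosphine and bromide. Pd6 also carries the aryl carbon C5 and holds the alkene side-on through C3 and C4. C3 is the methylene end of that alkene, and C4 bears a methyl ester.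

B: And the aryl ring?

A: It is a benzene ring with a pyrazoline ring meta to C5. That pyrazoline has a methyl group on nitrogen and a phenyl ring with hydroxyl groups ortho and para to the pyrazoline.

B: The drawing shows an insertion of an alkene into a bond between palladium and an aryl carbon.

A: Which ligands stand opposite the carbons, and can they swap?

B: At the start C5 stands across Pd6 from Br1, at the end C4 from P2; rearranged forms were not computed.

A: Does the alkene have to turn first?

B: At the start the alkene already lies in the plane of the other ligands, and the cost of turning it from an upright form is not counted.

A: In the product form, C4 bears hydrogen, the ester, C3 and Pd6, and C3 is a methylene between C4 and C5. What else does the metal hold there?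

B: At the end the ring that moved is held side-on by Pd6, through C5 and a neighbouring carbon, drawn as two arrows. That neighbour is the ring carbon between C5 and the carbon bearing the pyrazoline.

A: How does the new bond come together?

B: C5-C3 is 2.68 Å in the reactant form, 1.96 Å at the transition state and 1.52 Å in the product form.

A: And the bonds to the metal?

B: Pd6-C5 goes from 2.01 Å in the reactant form to 2.12 Å at the saddle. At the transition state Pd6-C3 stands at 2.33 Å; it is 2.41 Å in the reactant form and 2.68 Å in the product form. Pd6-C4 passes from 2.12 Å at the saddle point to 2.06 Å in the product form.

A: The alkene carbons?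

B: C4-C3 runs from 1.35 Å through 1.42 Å at the saddle to 1.52 Å.

A: The phosphine and the bromide?

B: Pd6-P2 is 2.29 Å in the reactant form, 2.35 Å at the transition state and 2.45 Å in the product form. Pd6-Br1 is 2.55 Å in the reactant form, 2.48 Å in the transition structure and 2.45 Å in the product form. The angle P2-Pd6-Br1 passes from 88° through 87° at the transition state to 89°.

A: On to the energies.

B: OrbMol v2 imitates ωB97M-V/def2-TZVPD, and a small network trained at that level on like steps corrected the electronic energies.

A: Take them in order, then.

B: Numbers mean gas-phase electronic energy, measured from the starting minimum. The path crosses a saddle point 13.9 kcal/mol above the start. The path was traced from a single initial conformer.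

A: And the end of the path?

B: Counted from the start, the final form is 7.1 kcal/mol lower. The product form sits behind a barrier that comes to 21.0 kcal/mol for the way back.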